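I start with the ring as drawn, `C[C:1]1=[C:2](N)[N:3]=[N:6][CH2:8]1`. It has five members. C1 carries a methyl group. C2 carries an amino group and is joined to C1 by a double bond. C2 is also bonded to N3, N3 is doubly bonded to N6, and N6 is tied to the methylene carbon C8, which closes the ring back to C1.

Now the product, `C[C:1]([C:2](N)=[N+:3]=[N-:6])=[CH2:8]`. The ring is gone. C8-N6 breaks, and that is the only bond to be cut. C8-C1 rises to a double bond, which leaves C8 as a terminal methylene end. C2-C1 drops to a single bond, and C2-N3 rises to a double bond. N3 now bears a formal positive charge and N6 a formal negative one, and N6 has N3 as its only neighbour. The methyl group stays on C1 and the amino group stays on C2. This is a ring opening within one molecule, and nothing leaves.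

I fix the bookkeeping here: barriers are counted from the minimum at the reactant end of the path; unless something else is named they are given in electronic energy, in the gas phase, at B3LYP-D3(BJ)/def2-SVP. The saddle point and the minima on both sides were optimised at that level, and every other level is a single point on those structures.

What do I want to know? How high is the barrier? By how much does the number differ when another level is named? What does the dispersion term contribute?

I take the dispersion term as the opening item: at B3LYP-D3(BJ)/def2-SVP, in electronic energy, the D3(BJ) dispersion term moves the barrier, counted from the minimum at the reactant end of the path, by 0.6 kcal/mol, which counts as about the same.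

Next I change the level. For the next level on my way, going from B3LYP-D3(BJ)/def2-SVP to M06-2X/def2-TZVP//B3LYP-D3(BJ)/def2-SVP, in electronic energy in the gas phase, raises the barrier, counted from the minimum at the reactant end of the path, by 6.8 kcal/mol.

For the one after it, going from B3LYP-D3(BJ)/def2-SVP to ωB97M-V/def2-TZVP//B3LYP-D3(BJ)/def2-SVP, in electronic energy in the gas phase, raises the barrier, counted from the minimum at the reactant end of the path, by 7.0 kcal/mol.

Those are the shifts. I now set down the barriers themselves in the same order of levels: keeping the structures of the saddle point and of the minima on both sides as B3LYP-D3(BJ)/def2-SVP gave them, the barrier in electronic energy above the minimum at the reactant end of the path in the gas phase is 36.3 kcal/mol at B3LYP-D3(BJ)/def2-SVP, 36.9 kcal/mol at B3LYP/def2-SVP, 43.2 kcal/mol at M06-2X/def2-TZVP and 43.3 kcal/mol at ωB97M-V/def2-TZVP.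

The reaction energies get a paragraph to themselves. How does the open product stand against the ring? At the geometry's own level the calculation finds a 17.2 kcal/mol reaction energy in electronic energy between the minima at the two ends of the path at B3LYP-D3(BJ)/def2-SVP in the gas phase. With the dispersion term left out I have a 17.3 kcal/mol reaction energy in electronic energy between the minima at the two ends of the path at B3LYP/def2-SVP//B3LYP-D3(BJ)/def2-SVP in the gas phase. Then comes a 19.6 kcal/mol reaction energy in electronic energy between the minima at the two ends of the path at M06-2X/def2-TZVP//B3LYP-D3(BJ)/def2-SVP in the gas phase. I close the list with a 22.7 kcal/mol reaction energy in electronic energy between the minima at the two ends of the path at ωB97M-V/def2-TZVP//B3LYP-D3(BJ)/def2-SVP in the gas phase.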